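`Cl[C:2]#[N+:1][O-:4].Fc1ccc([C:8](c2ccccc2)=[S:9])cc1`

Take the bonds among C2, S9, O4 and C8: which have to be made, and which broken, in `Cl[C:2]#[N+:1][O-:4].Fc1ccc([C:8](c2ccccc2)=[S:9])cc1>>Fc1ccc([C@@:8]2(c3ccccc3)[O:4][N:1]=[C:2](Cl)[S:9]2)cc1`? As drawn, from left to right, this step is a 1,3-dipolar cycloaddition of a nitrile oxide to a thiocarbonyl group.

What do you have on the left? The molecule `[O-:4][N+:1]#[C:2]Cl` is the nitrile oxide: three atoms in a row, C2, N1 and O4, with chlorine on C2. C2-N1 is drawn as a triple bond, N1 carries a formal plus charge and O4 a formal minus charge. Its partner `Fc1ccc([C:8](=[S:9])c2ccccc2)cc1` is the thiocarbonyl compound. C8 is double-bonded to S9, and it also carries two rings: a plain phenyl ring and a phenyl ring with fluorine para to C8.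

And on the right? You find one molecule, `Fc1ccc([C@@:8]2(c3ccccc3)[O:4][N:1]=[C:2](Cl)[S:9]2)cc1`, with a ring of five atoms that runs C8, O4, N1, C2, S9 and back to C8. Which bonds are new? C2-S9 forms, joining the carbon of the nitrile oxide to the sulfur of the thiocarbonyl group. O4-C8 forms as well, joining the oxygen of the nitrile oxide to the thiocarbonyl carbon. Which bonds are gone? As drawn, none breaks outright. S9-C8 drops to a single bond, and C2-N1 is a double bond on this side. The formal charges on N1 and O4 are gone from the drawing too.

What sits at the reacting atoms now? C2 carries chlorine, N1 and S9. C8 carries O4, S9 and the two phenyl rings, and it is drawn as a stereocentre with one configuration.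

The comparison is of electronic energies in the gas phase; both levels are run on one set of geometries, from B3LYP-D3(BJ)/def2-SVP; each reaction energy is taken between the separate, relaxed molecules of the two sides. This step's reaction energy is -46.4 kcal/mol at M06-2X/def2-TZVP and -51.4 kcal/mol at ωB97M-V/def2-TZVP; that is a shift of -5.0 kcal/mol. Among the 74 steps counted for this class, the median shift is -3.2 kcal/mol, with eight of ten between -4.6 kcal/mol and -2.2 kcal/mol; this step, one of those counted, lies under that span. With a further step of this class in hand, take 3.2 kcal/mol off its reaction energy at M06-2X/def2-TZVP to estimate the one at ωB97M-V/def2-TZVP, allowing 1.4 kcal/mol, that span's farthest reach from its median; it is the shift's spread that the margin measures: how near either level comes to the true value is another matter. Applied to this step, the rule turns -46.4 kcal/mol into -49.6 kcal/mol (less 3.2 kcal/mol), against -51.4 kcal/mol at ωB97M-V/def2-TZVP; the difference, 1.8 kcal/mol, is outside the margin; the rule aside, 5.0 kcal/mol separates the value at M06-2X/def2-TZVP from the value at ωB97M-V/def2-TZVP.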